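What does the step `C[N:3]=[N+:7]=[N-:5].COC[C:8](C(=O)OC)=[CH2:2]>>COC[C@@:8]1(C(=O)OC)[N:3](C)[N:7]=[N:5][CH2:2]1` make and break, atom by atom, and what is its reaction energy?

N3 of the azide `C[N:3]=[N+:7]=[N-:5]` carries a methyl group, N7 stands at the centre of the chain of three nitrogens, and N5 is the terminal nitrogen at the other end. C8 of the alkene `[CH2:2]=[C:8](COC)C(=O)OC` carries a methoxymethyl group and a methyl ester group, and C2 is the methylene end of its double bond.

As drawn, from left to right, this step is a 1,3-dipolar cycloaddition of an azide to an alkene.

The azide is a neutral molecule, drawn with a formal plus charge on N7 and a formal minus charge on N5. The two reactants give a single product, `COC[C@:8]1(C(=O)OC)[CH2:2][N:5]=[N:7][N:3]1C`, with a five-membered ring of three nitrogens and two carbons. The ring runs through N3, N7, N5, C2 and C8 and closes at the bond from C8 back to N3.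

Two bonds are new on the product side: N3-C8 joins the methyl-bearing nitrogen to the substituted carbon, and N5-C2 joins the terminal nitrogen to the methylene carbon. No pair of atoms is parted: what is gone is one bond of each of two double bonds. C8-C2 drops to a single bond, and N3-N7 drops to a single bond. The formal charges on N7 and N5 are absent from the product. C8 keeps its methoxymethyl and ester groups as a ring carbon and is drawn as a stereocentre of one configuration.

For both reaction energies the reactant side's energy is taken off the product side's: a difference between the separate, relaxed molecules of the two sides; the level is B3LYP-D3(BJ)/def2-SVP in the gas phase, for geometries and harmonic frequencies too; throughout this class two molecules become one; each species counts as an ideal gas at 1 atm, 298.15 K. The correction of this step is +17.3 kcal/mol: its reaction energy is -27.0 kcal/mol in electronic energy and -9.7 kcal/mol in free energy. The entropy term alone comes to +14.5 kcal/mol: the product is one molecule where two moved and turned freely, and that motion is now vibration; the remaining +2.8 kcal/mol of the correction comes from zero-point energy and thermal enthalpy. Class aside, over 22,021 computed steps in which two molecules become one, none larger than 28 non-hydrogen atoms, +18.1 kcal/mol is the median correction, and from +16.1 kcal/mol to +19.7 kcal/mol lie four in five; for a step whose class is not counted, that gives: electronic reaction energy plus 18.1 kcal/mol, margin 2.0 kcal/mol. That margin comes from the classes counted, most of them cycloadditions, and does not hold for every class: many steps that join two molecules add only about 15 kcal/mol. In this class by itself 636 steps are counted: a median correction of +17.5 kcal/mol, with four in five from +16.6 kcal/mol to +18.5 kcal/mol; the step told here stands inside that range. For a further step of the class: add 17.5 kcal/mol to its electronic reaction energy to obtain the one in free energy; margin 1.0 kcal/mol, as far as that range reaches from the median; both margins are on the correction between the two kinds of energy, neither on the level's own error. Worked on this step, the rule by the count of molecules gives -8.9 kcal/mol; computed: -9.7 kcal/mol; 0.8 kcal/mol apart, inside the count's margin of 2.0 kcal/mol. By the class's rule the estimate is -27.0 kcal/mol plus 17.5 kcal/mol, or -9.5 kcal/mol: a gap of 0.2 kcal/mol to the computed -9.7 kcal/mol, inside that rule's margin of 1.0 kcal/mol; here the class's rule comes nearer.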